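In the step `C[C:7](=[O:3])[C@@H:9](c1ccco1)[SiH3:4]>>C/[C:7]([O:3][SiH3:4])=[CH:9]\c1ccco1`, C9 carries a silyl group built on Si4, a furan ring and one hydrogen. C9 is bonded to C7, a carbonyl carbon that also bears a methyl group, and O3 is the carbonyl oxygen. Read from left to right, Si4-C9 breaks and Si4-O3 forms. In the same step C7-O3 drops to a single bond and C9-C7 rises to a double bond. The step drawn here, read from left to right, is a 1,3-shift of a silyl group from carbon to oxygen.

The forecaster reasoned that a weak silicon-carbon bond would be exchanged for a strong silicon-oxygen bond. It argued that trading the carbonyl pi bond for a weaker alkene pi bond should cancel part of that gain. The furan ring would add to the driving force through conjugation with the new double bond in the product. The forecaster concluded that the step should run clearly downhill. For the climb, the forecaster pictured silicon bonded to both C9 and O3 in a cyclic arrangement. That arrangement was expected to carry some charge separation, with carbanion-like character developing on C9. The forecaster thought that the furan ring and the carbonyl group would stabilize that negative character.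

Energies are given in electronic energy at ωB97M-V/def2-TZVP//B3LYP-D3(BJ)/def2-SVP in the gas phase, unless something else is named, and a barrier is counted from the reactant at its lowest located minimum. The calculation finds a 23.8 kcal/mol barrier in electronic energy above the reactant at its lowest located minimum at ωB97M-V/def2-TZVP//B3LYP-D3(BJ)/def2-SVP in the gas phase. The blind forecast of 30.0 kcal/mol for the barrier in electronic energy above the reactant at its lowest located minimum at ωB97M-V/def2-TZVP//B3LYP-D3(BJ)/def2-SVP in the gas phase lies 6.2 kcal/mol over the calculated value.

The same saddle point and minima can be taken to other levels of theory. The barrier in electronic energy above the reactant at its lowest located minimum in the gas phase, always with the saddle point and the minima on both sides as optimised at B3LYP-D3(BJ)/def2-SVP, comes to 26.2 kcal/mol at B3LYP-D3(BJ)/def2-SVP, 23.7 kcal/mol at B3LYP-D3(BJ)/def2-TZVP, 26.4 kcal/mol at M06-2X/6-31G(d), 25.6 kcal/mol at ωB97X-D/def2-TZVP and 23.8 kcal/mol at ωB97M-V/def2-TZVP. Each shift below is set against the level of the geometries. First, set against B3LYP-D3(BJ)/def2-SVP, B3LYP-D3(BJ)/def2-TZVP//B3LYP-D3(BJ)/def2-SVP lowers the barrier, counted from the reactant at its lowest located minimum, by 2.5 kcal/mol, both in electronic energy in the gas phase. Next, set against B3LYP-D3(BJ)/def2-SVP, M06-2X/6-31G(d)//B3LYP-D3(BJ)/def2-SVP moves the barrier, counted from the reactant at its lowest located minimum, by 0.2 kcal/mol, which counts as about the same, both in electronic energy in the gas phase. Last, set against B3LYP-D3(BJ)/def2-SVP, ωB97X-D/def2-TZVP//B3LYP-D3(BJ)/def2-SVP moves the barrier, counted from the reactant at its lowest located minimum, by 0.6 kcal/mol, which counts as about the same, both in electronic energy in the gas phase.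

The step ends at `C/C(=C\c1ccco1)O[SiH3]`. The path has a reaction energy in electronic energy between the minima at the two ends of the path at B3LYP-D3(BJ)/def2-SVP in the gas phase that comes to -10.3 kcal/mol. It also has a reaction energy in electronic energy between the minima at the two ends of the path at ωB97M-V/def2-TZVP//B3LYP-D3(BJ)/def2-SVP in the gas phase that comes to -10.2 kcal/mol. The step shows a reaction energy in electronic energy between the separate, relaxed molecules of the two sides at ωB97M-V/def2-TZVP//B3LYP-D3(BJ)/def2-SVP in the gas phase that comes to -10.2 kcal/mol. As for the overall energy of the step, the blind forecast of -17.0 kcal/mol for the reaction energy in electronic energy between the separate, relaxed molecules of the two sides at ωB97M-V/def2-TZVP//B3LYP-D3(BJ)/def2-SVP in the gas phase lies 6.8 kcal/mol under the calculated value.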